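Given `[H]/[N:5]=[C:3](/NO)[CH:7](C)[CH2:2][NH2:4]>>C/[CH:7]=[C:3](/NO)[NH2:5].[NH:4]=[CH2:2]`, with N5-H4 to be made and N4-H4 and C7-C2 to be broken, how high is the barrier of this step in two calculations on one set of geometries, and what is to be allowed for on a next step of its class? The steps of one class all share one pattern of changing bonds between the same elements; in this step a hydrogen-nitrogen bond forms, a carbon-carbon bond breaks, a hydrogen-nitrogen bond breaks, a carbon-carbon single bond becomes a double bond, a carbon-nitrogen single bond becomes a double bond and a carbon-nitrogen double bond becomes a single bond; the members are steps that start from one molecule, taken from a public data set and computed anew. For the class it counts which bonds change and which of them share an atom, nothing else in the molecule; no member has more than 10 non-hydrogen atoms.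

The reactant `[H]/[N:5]=[C:3](/NO)[CH:7](C)[CH2:2][NH2:4]` is an open chain of one molecule. C3 carries a double bond to N5, which bears one hydrogen, and a single bond to the nitrogen of a hydroxyamino group; C3 is also joined to C7. C7 bears a methyl group and one hydrogen, and it is joined to the methylene carbon C2. C2 bears the amino nitrogen N4, and H4 is one of the two hydrogens on N4. At the saddle point the reacting atoms N5, C3, C7, C2, N4 and H4 form a ring of six atoms. The step splits the chain into two molecules. In `C/[CH:7]=[C:3](\[NH2:5])NO`, C7-C3 is a new double bond and C3-N5 is a single bond, and N5 now bears two hydrogens, the former H4 among them. In `[CH2:2]=[NH:4]`, C2-N4 is a new double bond, with two hydrogens on C2 and one on N4.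

Electronic energies in the gas phase, barriers from the minimum at the reactant end of the path; both levels on geometries from B3LYP-D3(BJ)/def2-SVP. At B3LYP-D3(BJ)/def2-SVP this step's barrier is 44.9 kcal/mol, at ωB97M-V/def2-TZVP 51.9 kcal/mol: a move by +7.0 kcal/mol. Its class, 46 steps computed alike, has a median of +7.7 kcal/mol for that change, with eight of ten from +5.1 kcal/mol to +9.6 kcal/mol: this step lies inside that span. Add the class's median to a barrier at B3LYP-D3(BJ)/def2-SVP: in eight of ten or more of these steps the sum lay within 2.6 kcal/mol of the barrier at ωB97M-V/def2-TZVP; on a next step of the class allow for as much. Taken as it is, this step's barrier at B3LYP-D3(BJ)/def2-SVP misses the one at ωB97M-V/def2-TZVP by 7.0 kcal/mol; with the median added the sum reads 52.6 kcal/mol and misses by 0.7 kcal/mol: within the allowance. This step is one of the 46 steps counted.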